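`COCc1ccc[c:6]([C:5](=O)[N:3]=[N+:8]=[N-:2])c1`

On the left a single molecule is drawn, a benzene ring whose carbon C6 carries the carbonyl carbon C5, with the azide chain of N3, N8 and N2 on C5: `COCc1ccc[c:6]([C:5](=O)[N:3]=[N+:8]=[N-:2])c1>>COCc1ccc[c:6]([N:3]=[C:5]=O)c1.[N:8]#[N:2]`. As drawn, from left to right, this step is a Curtius rearrangement. The reactant `COCc1ccc[c:6]([C:5](=O)[N:3]=[N+:8]=[N-:2])c1` is an acyl azide. Besides C6 and N3, C5 holds a doubly bonded oxygen. N3 is joined to C5 by a single bond and to N8 by a double bond. N8 bears a formal positive charge, and the terminal N2 bears a formal negative charge. C6 is an aromatic ring carbon, and a methoxymethyl group stands meta to it on the ring. The right side has two molecules: the aryl isocyanate `COCc1ccc[c:6]([N:3]=[C:5]=O)c1` and dinitrogen `[N:8]#[N:2]`, which is made of N8 and N2. C6-N3 is the new bond of the product side, and C6-C5 and N3-N8 are gone. In the isocyanate, C5-N3 rises to a double bond, and C5 stands between N3 and the oxygen with a double bond to each. N8-N2, a double bond in the azide, is a triple bond in dinitrogen. Neither product carries a formal charge. Each reaction energy is taken between the separate, relaxed molecules of the two sides; electronic energies in the gas phase are used throughout; both levels are run on one set of geometries, from B3LYP-D3(BJ)/def2-SVP. At B3LYP/def2-SVP this step's reaction energy is -47.1 kcal/mol; at B3LYP-D3(BJ)/def2-SVP it is -44.0 kcal/mol; that is a shift of +3.1 kcal/mol. Among the 224 steps counted for this class, the shift has a median of +3.2 kcal/mol, eight of ten from +2.4 kcal/mol to +3.8 kcal/mol; among those counted, this step lies inside that span. For a further step in this class, its reaction energy at B3LYP/def2-SVP plus 3.2 kcal/mol stands for the one at B3LYP-D3(BJ)/def2-SVP; 0.8 kcal/mol is the margin, as far as that span reaches from the median; that margin is on the change of level alone. On this step: -47.1 kcal/mol plus 3.2 kcal/mol gives -43.9 kcal/mol, against -44.0 kcal/mol at B3LYP-D3(BJ)/def2-SVP; the difference, 0.1 kcal/mol, is inside the margin. On the same geometries the more reliable ωB97M-V/def2-TZVP gives this step a reaction energy of -53.0 kcal/mol.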